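The forecaster in this case saw the structures, the bonds that change, the level and the medium; it saw no number of the calculation. The height of the barrier, the lengths at the transition state and the position of that point along the path all lay outside its view. This discussion sets one forecast beside one calculation, item by item, and claims nothing beyond this case.

The step as drawn is `COC[NH+:5](COC)[BH3-:6].[CH2:4]=[O:9]>>COC[N:5](COC)[BH2:6].[CH3:4][OH:9]`. As drawn, from left to right, this step is a transfer of two hydrogens from an amine borane to a carbonyl group. Here partner A is `[BH3-:6][NH+:5](COC)COC`, which bears H6, N5, H5 and B6, and partner B is `[CH2:4]=[O:9]`, which bears C4 and O9. On N5 stand two methoxymethyl groups besides H5 and B6, and B6 carries H6 and two other hydrogens. In the drawing, H6-C4 and H5-O9 form, while H5-N5 and B6-H6 break, and C4-O9 drops to a single bond.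

The forecaster reasoned that a hydridic hydrogen would leave boron for the carbonyl carbon while a protic hydrogen would leave nitrogen for the carbonyl oxygen. It reasoned that the alkyl character of the groups on nitrogen would raise the electron density at boron and make H6 more hydridic. The forecaster assumed that their ether oxygens would make H5 more acidic. The forecaster judged that both effects would lower the barrier somewhat relative to the unsubstituted system. It expected a cost for bringing partner B into a cyclic arrangement. The forecaster concluded with one figure for the barrier.

The forecaster pictured the hydride moving furthest because the carbonyl carbon would be the electrophilic site. It reasoned that the oxygen of partner B would then pull the proton. The forecaster expected H6 to stand between boron and carbon with H6-C4 still stretched. The forecaster expected H5-N5 to be only modestly elongated since the proton would lag. The forecaster concluded that the transition state would be central.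

Now to the calculation. For its energies, barriers are counted from the separated molecules; unless something else is named they are given in electronic energy, in the gas phase, at ωB97M-V/def2-TZVP//B3LYP-D3(BJ)/def2-SVP. The transition state it locates has a single imaginary frequency of 448i cm-1, and the path runs in one stage. Between the two sides of the step lies a reaction energy in electronic energy between the separate, relaxed molecules of the two sides at ωB97M-V/def2-TZVP//B3LYP-D3(BJ)/def2-SVP in the gas phase that comes to -27.9 kcal/mol. How high is the barrier on the way there? The calculation arrives at a 3.7 kcal/mol barrier in electronic energy above the separated molecules at ωB97M-V/def2-TZVP//B3LYP-D3(BJ)/def2-SVP in the gas phase. The blind forecast of 20.0 kcal/mol for the barrier in electronic energy above the separated molecules at ωB97M-V/def2-TZVP//B3LYP-D3(BJ)/def2-SVP in the gas phase was 16.3 kcal/mol too high.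

The cost of reaching the transition state can be examined partner by partner. The electronic distortion energy of partner B at B3LYP-D3(BJ)/def2-SVP in the gas phase, 13.0 kcal/mol, is smaller than that of partner A, 19.9 kcal/mol. Against these distortion costs stands an electronic interaction energy of -38.0 kcal/mol between the two distorted partners at the transition state at B3LYP-D3(BJ)/def2-SVP in the gas phase. Of the two pairings of frontier orbitals, the gap from the HOMO of partner A to the LUMO of partner B at B3LYP-D3(BJ)/def2-SVP, 6.0 eV, is smaller than the gap from the HOMO of partner B to the LUMO of partner A at B3LYP-D3(BJ)/def2-SVP, 7.7 eV.

What of the geometry? For the bond to carbon, the optimised structures have H6-C4 at 1.11 Å at the product end of the path and H6-C4 at 1.37 Å at the transition state. The forecast of 1.45 Å for H6-C4 was 0.08 Å too long, which counts as a hit. On the nitrogen side, the geometry has H5-N5 at 1.03 Å at the reactant end of the path and H5-N5 at 1.11 Å at the transition state. The forecast of 1.18 Å for H5-N5 was 0.07 Å too long, which counts as a hit. Of the other two bonds, the one leaving boron shows B6-H6 at 1.24 Å at the reactant end of the path and B6-H6 at 1.38 Å at the transition state. The one reaching oxygen shows H5-O9 at 1.45 Å and H5-O9 at 0.98 Å at the product end of the path.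

Lengths describe the geometry alone, and the electronic structure needs its own measures. In what comes next, by bond order is meant the Wiberg bond order in the IAO basis, by charge the IAO charge, at B3LYP-D3(BJ)/def2-SVP. Charge passes between the partners: partner A has given up 0.30 e of charge at the transition state, and partner B has taken up 0.30 e of charge at the transition state. Among the bonds at this point, the bond order of H6-C4 at the transition state, 0.45, is larger than that of H5-O9, 0.23, and the bond order of H5-N5 at the transition state, 0.65, is larger than that of B6-H6, 0.50.

How far has each bond come? H6-C4 has made 46% of its change in bond order at the transition state, and B6-H6 has made 48% of its change in bond order. On the proton's side, H5-O9 has made 26% of its change in bond order, and H5-N5 has made 23% of its change in bond order. Across the set, the four forming and breaking bonds have made 35% of their change in bond order on average, with a synchronicity of 0.79 at the transition state. The blind forecast that the transition state would be central does not hold: the transition state is early.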